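`Fc1c(F)c(F)c([C:4]#[CH:9])c(F)c1F.C[S:1][OH:6]`

Two bonds have to be made, C4-H6 and C9-S1, and one has to be broken, O6-H6, in the reaction as drawn: `Fc1c(F)c(F)c([C:4]#[CH:9])c(F)c1F.C[S:1][OH:6]>>C[S@:1](/[CH:9]=[CH:4]/c1c(F)c(F)c(F)c(F)c1F)=[O:6]`. As drawn, from left to right, this step is a syn addition of a sulfenic acid to an alkyne over five centres, giving the vinyl sulfoxide. The aryl ring has six carbon atoms, and five of them bear fluorine. The sixth carries C4, and C9, the terminal alkyne carbon, keeps its own hydrogen. In the sulfenic acid, S1 bears a methyl group and O6, and O6 bears H6. H6 therefore has to pass from O6 to C4, and S1 has to bind C9. C4-C9 is drawn triple on the left and double on the right, and the sulfur-oxygen bond is drawn single on the left and double on the right. In the drawn product, C4 carries the aryl ring and the former H6, C9 carries S1 and its own hydrogen, and S1 carries the methyl group, O6 and C9. O6 stays on S1 in the drawing, so the atoms S1, O6, H6, C4 and C9 are the ones in play.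

The setting, unless another is named: electronic energy, B3LYP-D3(BJ)/def2-SVP, the gas phase, with a barrier measured from the complex of the two partners. The bond orders are of Wiberg's kind, in the IAO basis and the charges are IAO charges. Along the path, the distances to look at are those from H6 to C4 and O6 and from C9 to S1. In the calculation, the point at 2% of the stretch of the path in which the bonds change has an electronic energy at B3LYP-D3(BJ)/def2-SVP in the gas phase of 7.4 kcal/mol above the complex of the two partners, with 2.06 Å for C4-H6 (bond order 0.05), 2.86 Å for C9-S1 (0.08), 0.98 Å for O6-H6 (0.81). Where does the transition state lie? The transition state lies at 54% of the stretch of the path in which the bonds change. How high does it stand? The calculation gives a barrier of 13.7 kcal/mol at B3LYP-D3(BJ)/def2-SVP in the gas phase, in electronic energy, above the complex of the two partners. Beside it stands a barrier of 16.4 kcal/mol at ωB97M-V/def2-TZVP//B3LYP-D3(BJ)/def2-SVP in the gas phase, in electronic energy, above the complex of the two partners.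

How far has C9-S1 come at that point, set against O6-H6? At the transition state, C9-S1 is further along than O6-H6. And C4-H6, set against C9-S1? At the transition state, C4-H6 is less advanced than C9-S1. And O6-H6, set against C4-H6? At the transition state, O6-H6 and C4-H6 are about equally far along. How far have the three bonds come by then, counted in bond order? At the transition state the three forming and breaking bonds stand, on average, at 35% of their change in bond order; under 40% counts as early and over 60% as late, so it is early; the per cent of the stretch measures something else, the place on the way. Do O6-H6 and C4-H6 change as a pair along the path, or one after the other? Along the path O6-H6 and C4-H6 change together. Along the path the bonds change in one stage. At which place on the path does each of the three bonds reach the midpoint of its change? C9-S1 reaches half of its change at 55% of the stretch of the path in which the bonds change; C4-H6 reaches half of its change at 59% of that stretch; O6-H6 reaches half of its change at 59% of that stretch.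

The same distances are to be read once more beyond the transition state, at C4-H6, C9-S1 and O6-H6. In the computed path, the point at 98% of the stretch of the path in which the bonds change has an electronic energy at B3LYP-D3(BJ)/def2-SVP in the gas phase of 12.9 kcal/mol below the complex of the two partners, with 1.10 Å for C4-H6 (bond order 0.85), 1.87 Å for C9-S1 (0.84), 1.88 Å for O6-H6 (0.06). The path goes on beyond the point at 98% of that stretch: the energy there is still 7.7 kcal/mol above the minimum at the product end of the path. The step has a -20.6 kcal/mol reaction energy at B3LYP-D3(BJ)/def2-SVP in the gas phase, in electronic energy, between the minima at the two ends of the path. The def2-SVP basis is too small for the bonds of oxidised sulfur. This step's reaction energy is better taken from ωB97M-V/def2-TZVP, which on the same geometries gives -27.7 kcal/mol.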